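`[CH2:5]=[NH+:9][CH2-:4].CCO[CH:6]=[C:8](C)C`

Two methyl groups sit on C8 of the alkene in all four reactions, and the neighbouring alkene carbon C6 carries one hydrogen and the group that varies. The ethoxy member stands for the rest as drawn: `[CH2:5]=[NH+:9][CH2-:4].CCO[CH:6]=[C:8](C)C>>CCO[C@@H:6]1[CH2:5][NH:9][CH2:4][C:8]1(C)C`. The dipole `[CH2:5]=[NH+:9][CH2-:4]` is the same throughout, with a formal positive charge on N9, a formal negative charge on C4 and only hydrogens on all three atoms. Two bonds form, C5-C6 and C4-C8. C5-N9 drops to a single bond, and C6-C8 drops to a single bond. At the transition state the reacting atoms form a ring of five atoms. The product `CCO[C@@H:6]1[CH2:5][NH:9][CH2:4][C:8]1(C)C` contains a saturated ring of five atoms, made up of C6, C5, N9, C4 and C8, with a hydrogen on N9 and no formal charge.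

Only the group on C6 differs, and it sits directly on an atom that takes up a new bond. The four alkenes are `CCO[CH:6]=[C:8](C)C`, `CCOC(=O)[CH:6]=[C:8](C)C`, `COC[CH:6]=[C:8](C)C` and `COC(=O)O[CH:6]=[C:8](C)C`, bearing the ethoxy, ethoxycarbonyl, methoxymethyl and methoxycarbonyloxy groups in that sequence. Two groupings can be read off these drawings. By the atom bonded to C6, ethoxy and methoxycarbonyloxy attach through oxygen, while ethoxycarbonyl and methoxymethyl attach through carbon. By the presence of a carbonyl group, ethoxycarbonyl and methoxycarbonyloxy belong together. In ethoxycarbonyl the carbonyl carbon is bonded to C6 itself, and in methoxycarbonyloxy an oxygen atom stands between C6 and the carbonyl carbon. Methoxymethyl has a saturated carbon between C6 and its oxygen, and ethoxy has its oxygen on C6 with a plain ethyl group behind it.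

From these structures alone a ranking of the barriers can be attempted. The forecaster reasoned that the dipole would be electron-rich and that the barrier would depend chiefly on how low the empty orbital of the alkene lay. It argued that the ester group conjugated to C6 would lower that orbital and give by far the lowest barrier. The forecaster judged that methoxymethyl would pull only weakly through one carbon and would serve as a neutral baseline. The two oxygen-bound groups were expected to donate lone-pair density and to raise the empty orbital. In the forecaster's view the carbonate carbonyl would partly offset that donation. The methoxycarbonyloxy member should then fall just below the methoxymethyl member. The forecaster reasoned that ethoxy would donate unopposed and would give the highest barrier of the four.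

For the numbers that answer this, what follows is electronic energy at ωB97M-V/def2-TZVP on geometries from B3LYP-D3(BJ)/def2-SVP in the gas phase, with each barrier counted from the separated molecules, wherever nothing else is named. The members are compared by their exo transition states, and the endo ones are left out. The blind forecast that the barriers would rise in the order the ethoxycarbonyl member, the methoxycarbonyloxy member, the methoxymethyl member and the ethoxy member holds as far as the calculation tells them apart: in rising order of the barrier in electronic energy above the separated molecules at ωB97M-V/def2-TZVP//B3LYP-D3(BJ)/def2-SVP in the gas phase: the ethoxycarbonyl member, -2.5 kcal/mol; the methoxymethyl member, 2.1 kcal/mol, and the methoxycarbonyloxy member, 2.3 kcal/mol, about the same; the ethoxy member, 4.1 kcal/mol. Across the series the calculation spans a range of 6.6 kcal/mol between the lowest and the highest value of the barrier in electronic energy above the separated molecules at ωB97M-V/def2-TZVP//B3LYP-D3(BJ)/def2-SVP in the gas phase in the series. Beside that figure stands a range of 7.0 kcal/mol between the lowest and the highest value of the barrier in electronic energy above the separated molecules at B3LYP-D3(BJ)/def2-SVP in the gas phase in the series.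

The next quantity belongs to the complete step, from the alkene and the dipole to the closed ring. For that step, in rising order of the reaction energy in electronic energy between the separate, relaxed molecules of the two sides at ωB97M-V/def2-TZVP//B3LYP-D3(BJ)/def2-SVP in the gas phase: the methoxycarbonyloxy member, -73.1 kcal/mol, and the methoxymethyl member, -72.7 kcal/mol, about the same; the ethoxycarbonyl member, -70.7 kcal/mol, and the ethoxy member, -70.5 kcal/mol, about the same. Does the reaction energy go along with the barrier here? Among the four members, in two of the four pairs that differ in both, the lower barrier in electronic energy above the separated molecules at ωB97M-V/def2-TZVP//B3LYP-D3(BJ)/def2-SVP in the gas phase goes with the lower reaction energy between the separate, relaxed molecules of the two sides, in the other two with the higher: the two do not go one way together; in one further pair the barrier differs though the reaction energy does not.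

The next quantity is the distance across C5-C6 at the transition state. In rising order of the length of C5-C6 at the transition state: the methoxycarbonyloxy member, 2.48 Å; the ethoxy member, 2.53 Å, and the methoxymethyl member, 2.55 Å, about the same; the ethoxycarbonyl member, 2.72 Å. How far each forming bond has come is a question of bond order, and here bond orders are Wiberg bond orders in the IAO basis, at B3LYP-D3(BJ)/def2-SVP. In rising order of the share of its change in bond order that C5-C6 has made at the transition state: the ethoxycarbonyl member, 13%; the methoxymethyl member, 22%, and the ethoxy member, 25%, and the methoxycarbonyloxy member, 25%, about the same. At the partner bond, C4-C8 stands at 27% of its change in bond order at the transition state of the ethoxy member, and C4-C8 stands at 21% of its change in bond order at the transition state of the ethoxycarbonyl member. For the two remaining members, C4-C8 stands at 24% of its change in bond order at the transition state of the methoxymethyl member, and C4-C8 stands at 26% of its change in bond order at the transition state of the methoxycarbonyloxy member.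

Both forming bonds can also be read as a pair. The two forming bonds have made 26% of their change in bond order on average at the transition state of the ethoxy member, and the two forming bonds have made 17% of their change in bond order on average at the transition state of the ethoxycarbonyl member. The two forming bonds have made 23% of their change in bond order on average at the transition state of the methoxymethyl member, and the two forming bonds have made 25% of their change in bond order on average at the transition state of the methoxycarbonyloxy member. Member by member, C4-C8 and C5-C6 are about equally far along at the transition state of the ethoxy member, C4-C8 and C5-C6 are about equally far along at the transition state of the methoxymethyl member, and C4-C8 and C5-C6 are about equally far along at the transition state of the methoxycarbonyloxy member. How evenly do the two bonds change across the series? In rising order of the synchronicity at the transition state: the ethoxycarbonyl member, 0.75; the ethoxy member, 0.95, and the methoxymethyl member, 0.95, and the methoxycarbonyloxy member, 0.99, about the same. As for the position on the path, the transition state is early in all four members.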